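`C[C:7]1=[C:1](c2ccc(C#N)cc2)[CH2:2][O:5][S@:4](=O)[CH2:9]1>>C[C:7]([C:1](c1ccc(C#N)cc1)=[CH2:2])=[CH2:9].O=[S:4]=[O:5]`

`COC(=O)[C:1]1=[C:7](C)[CH2:9][S@@:4](=O)[O:5][CH2:2]1>>COC(=O)[C:1]([C:7](C)=[CH2:9])=[CH2:2].O=[S:4]=[O:5]`

As drawn, from left to right, either reaction is a retro-hetero-Diels-Alder loss of sulfur dioxide from a sultine to a diene.

The single change between the two structures is the group on C1: the 4-cyanophenyl member carries a 4-cyanophenyl ring there, bonded through a ring carbon with the cyano group at the para position, and the methoxycarbonyl member carries a methoxycarbonyl group, bonded through its carbonyl carbon. Each reactant is a six-membered ring of C1, C2, O5, S4, C9 and C7, with a double bond between C7 and C1, a methyl group on C7 and a second oxygen on S4, outside the ring. In both reactions two ring bonds break, C9-S4 and C2-O5, and no bond forms between atoms that were unbonded. C9-C7, C1-C2 and O5-S4 each rise to a double bond, and C7-C1 drops to a single bond. The changed group sits on C1, an atom that keeps both of its ring neighbours. C1 is an end of C7-C1 and of C1-C2, and it stands next to C2, the carbon of the breaking C2-O5 bond. The products of each reaction are sulfur dioxide, which carries S4, O5 and the second oxygen, and a diene with the chain C9, C7, C1, C2, in which C9 and C2 are methylene ends, the methyl group remains on C7 and the changed group remains on C1.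

The geometries come from B3LYP-D3(BJ)/def2-SVP for both levels; a gap is called only where it is larger than 1.0 kcal/mol; a barrier means, for both members, the height above the reactant at its lowest located minimum; every barrier below is an electronic energy in the gas phase.

At B3LYP/def2-SVP one finds a barrier of 19.8 kcal/mol for the 4-cyanophenyl member and of 18.5 kcal/mol for the methoxycarbonyl member; between the two lies a gap of 1.3 kcal/mol, the methoxycarbonyl member being the lower.

At B3LYP-D3(BJ)/def2-SVP, the 4-cyanophenyl member has a barrier of 17.7 kcal/mol and the methoxycarbonyl member one of 17.4 kcal/mol; with 0.3 kcal/mol between the two, the barriers are too close to call.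

Going from B3LYP/def2-SVP to B3LYP-D3(BJ)/def2-SVP, the barrier of the 4-cyanophenyl member moves by -2.1 kcal/mol, that of the methoxycarbonyl member by -1.1 kcal/mol: the gap (the methoxycarbonyl member's barrier less the 4-cyanophenyl member's) goes from -1.3 kcal/mol to -0.3 kcal/mol and so moves by 1.0 kcal/mol.

For the 289 pairs counted in this class, which 249 reactions make up, by size, the median move is 0.5 kcal/mol for a barrier and 0.2 kcal/mol for a gap, and eight gaps of ten move by 0.7 kcal/mol or less; where the gap is called at B3LYP/def2-SVP, in 155 pairs, the order holds at B3LYP-D3(BJ)/def2-SVP in 135, turns in none and is too close to call in 20; the count takes in this pair too.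

Turning to a further pair of the class, the gap at B3LYP-D3(BJ)/def2-SVP is usually found within 0.7 kcal/mol of the gap at B3LYP/def2-SVP; the barriers themselves move at least twice as far: 0.5 kcal/mol in the median against 0.2 kcal/mol; none of these numbers says how accurate either level is.

This pair's gap moves by 1.0 kcal/mol, beyond the allowance of 0.7 kcal/mol; the order of the two is called at B3LYP/def2-SVP and too close to call at B3LYP-D3(BJ)/def2-SVP.

How often such an estimate holds was counted on some computed cases of the class; for further cases it may hold less often.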